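`CCCC[C@:1]1([Cl:5])[N:8]=[N:2]1`

A chlorine atom and a butyl chain sit on C1 of the reactant, `CCCC[C@:1]1([Cl:5])[N:8]=[N:2]1`. These two groups are all that C1 bears outside its ring. The remaining two bonds of C1 run to N8 and to N2. Those two nitrogens are joined to each other by a double bond, and neither of them bears any group. The carbon next to C1 in the chain is a methylene group, and three further carbons complete the chain.

What becomes of this molecule? The reaction as drawn is `CCCC[C@:1]1([Cl:5])[N:8]=[N:2]1>>CCCC[C:1][Cl:5].[N:8]#[N:2]`.

As drawn, from left to right, this step is a loss of dinitrogen from a diazirine to a carbene.

What does the ring look like before anything changes? C1, N8 and N2 make up a three-membered ring, with the double bond as the side opposite C1. The chlorine and the chain stand on the one ring atom that is a carbon, and that carbon has no hydrogen on it.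

Which bonds break? C1-N8 breaks, and C1-N2 breaks. These are the two ring bonds that reach C1, and with them the ring is gone. No bond forms between atoms that were apart in the reactant.

What happens to the bond between the nitrogens? N8-N2 is the third side of the ring and it stays. It rises to a triple bond, and the pair leaves as dinitrogen, `N#N`, with nothing else attached to either atom.

What remains at the carbon? The other product is the carbene `CCCC[C:1][Cl:5]`, in which C1 has two bonds, one to Cl5 and one to the chain. C1-Cl5 is drawn as a single bond on both sides of the arrow. The four carbons of the chain carry no labels, and the chain is drawn alike in reactant and product.

How many molecules come out of the step? One molecule enters, and two leave: the carbene and dinitrogen.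

A bond's progress is the share made of its change in Wiberg bond order from end to end of the path; the energies, electronic, in the gas phase, at B3LYP-D3(BJ)/def2-SVP, count from the minimum at the reactant end of the path.

34.2 kcal/mol is the barrier, +12.4 kcal/mol the reaction energy.

The saddle point in numbers: C1-N8 1.76 Å (bond order 0.64) and C1-N2 2.07 Å (bond order 0.51).

At the saddle point the two breaking bonds have come 40% of their way on the mean; its class, 54 steps computed alike, has a median of 37%, with eight of ten from 31% to 42%: this step lies inside that span.

These steps split at their median reaction energy, +2.2 kcal/mol: the half with the lower reaction energies has its saddle points at a median of 35%, the other half at 41%: in this class the bonds have come less far at the saddle points of the steps with the lower reaction energies; this step is of the half with the higher reaction energies.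

Its class beside two others computed alike, in the order of their median reaction energies; each gives that median and the median of how far the bonds have come at the saddle points: 33 steps of the kind a transfer of two hydrogens from a dihydroarene to an alkene, drawn as one step: -39.0 kcal/mol, 40%; 97 steps of the kind a ring closure of an N-acyl nitrile imine to a 1,3,4-oxadiazole: -31.8 kcal/mol, 16%; this step's own class, 54 steps: +2.2 kcal/mol, 37%.

On a next step of this step's class allow for 6 points to either side of the class's median: eight of ten or more of its steps lie within that; less far the lower that next step's reaction energy. At the more reliable ωB97M-V/def2-TZVP the median reaction energy for this step's class would be about -3 kcal/mol in place of +2.2 kcal/mol, so over half of the steps counted for it are downhill, not uphill. At ωB97M-V/def2-TZVP the median reaction energy for the ring closure of an N-acyl nitrile imine to a 1,3,4-oxadiazole would be about -41 kcal/mol in place of -31.8 kcal/mol.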